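Which bonds have to be made and which broken between the labelled atoms of `Clc1ccccc1[N+:7]([CH-:8][CH:2]=[CH2:1])=[CH2:5]>>Clc1ccccc1[N:7]1[CH:8]=[CH:2][CH2:1][CH2:5]1`? The step drawn here, read from left to right, is a 1,5-electrocyclisation of a C-vinyl azomethine ylide. C5-C1 is the one bond to be made, and it joins the two methylene ends of the reactant. Every pair of atoms bonded in the reactant stays bonded in the product, and the three remaining changes are changes of bond order. In the reactant, N7 carries a formal positive charge and has three neighbours: C5 through a double bond, C8 through a single bond, and a carbon of a benzene ring. That ring bears a chlorine on the carbon next to the one bonded to N7, and none of its atoms carries a label. C5 bears two hydrogens and has N7 as its one heavy neighbour. C8 carries the formal negative charge and one hydrogen, and it is bonded to C2. C2 bears one hydrogen and is joined by a double bond to C1, the second methylene end with two hydrogens. The labelled atoms thus form an open chain of five, running C5, N7, C8, C2, C1. As drawn, N7-C5 drops to a single bond, C2-C1 drops to a single bond, and C8-C2 rises to a double bond. The product is new in its five-membered ring of N7, C8, C2, C1 and C5, closed by C5-C1. It has no formal charges, and N7 is now a neutral ring nitrogen bearing the chlorophenyl group. Both barriers are electronic energies in the gas phase, counted from the reactant at its lowest located minimum, on geometries from B3LYP-D3(BJ)/def2-SVP. 9.4 kcal/mol at B3LYP-D3(BJ)/def2-SVP, 10.4 kcal/mol at B3LYP-D3(BJ)/def2-TZVP: this step's barrier moves by +1.0 kcal/mol between the two. For that change the class's median is +0.5 kcal/mol over 49 steps computed alike; eight of ten lie between +0.3 kcal/mol and +1.0 kcal/mol; this step lies at the upper edge of that span. Between B3LYP-D3(BJ)/def2-SVP and B3LYP-D3(BJ)/def2-TZVP the class's median move is small, +0.5 kcal/mol: on a next step of this class computed alike it is the allowance that counts: 0.5 kcal/mol around the barrier at B3LYP-D3(BJ)/def2-SVP with the median added, as in eight of ten or more of these steps. For this step the sum is 9.9 kcal/mol and the barrier at B3LYP-D3(BJ)/def2-TZVP 10.4 kcal/mol: 0.5 kcal/mol apart, within the allowance; taken as it is, the barrier at B3LYP-D3(BJ)/def2-SVP misses that at B3LYP-D3(BJ)/def2-TZVP by 1.0 kcal/mol; this step is itself among the 49 steps counted.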